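You keep saying "the barrier" of this step, but which number is that, when one saddle point can be quoted with several?

Let us begin with the drawing and look at what sits on the reacting atoms of this reaction: `CC(C)(C)OC(=O)[C@H]1C[C@@H:1]2[CH:7]=[N:3][C@H:2]1[N:5]=[N:4]2>>CC(C)(C)OC(=O)[C@H]1C[CH:1]=[CH:7][N:3]=[CH:2]1.[N:4]#[N:5]`. On the left, C1 carries N4, C7 and a ring methylene group. C2 carries N5, N3 and the ring carbon that bears the tert-butyl ester group. The ester group therefore stands next to C2, and the methylene group stands next to C1. Those two ring carbons are joined to each other.

Now compare the two sides. C1-N4 breaks and N5-C2 breaks. N4-N5 ends as the triple bond of the departing molecule. C1-C7 rises to a double bond, C2-N3 rises to a double bond, and N3-C7 drops to a single bond. The organic product is a single ring of six atoms, one of them nitrogen.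

The step drawn here, read from left to right, is a retro-Diels-Alder loss of dinitrogen from the bicyclic adduct of an azine and an alkene.

Three questions are open. How high does the saddle point stand above the reactant? Does that height stay put under another level of theory, or in a surrounding medium? And what energy lies at the other end of the path?

A height needs a stated convention, and ours is this: barriers are counted from the reactant at its lowest located minimum; unless something else is named they are given in electronic energy, in the gas phase, at ωB97M-V/def2-TZVP//B3LYP-D3(BJ)/def2-SVP. On that convention, the calculation arrives at a barrier of 11.1 kcal/mol in electronic energy above the reactant at its lowest located minimum at ωB97M-V/def2-TZVP//B3LYP-D3(BJ)/def2-SVP in the gas phase. That figure is one correct answer to your question, and the same saddle point stands behind everything that comes next.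

Now set the other levels beside it. The barrier in electronic energy above the reactant at its lowest located minimum in the gas phase, always with the saddle point and the minima on both sides as optimised at B3LYP-D3(BJ)/def2-SVP, comes to 7.6 kcal/mol at B3LYP-D3(BJ)/def2-SVP, 9.9 kcal/mol at M06-2X/6-311+G(d,p), 10.5 kcal/mol at M06-2X/6-31G(d), 11.6 kcal/mol at ωB97X-D/6-311+G(d,p) and 11.1 kcal/mol at ωB97M-V/def2-TZVP.

Each of those figures can also be read as a step away from the level that supplied the geometries. Going from B3LYP-D3(BJ)/def2-SVP to M06-2X/6-311+G(d,p)//B3LYP-D3(BJ)/def2-SVP, in electronic energy in the gas phase, raises the barrier, counted from the reactant at its lowest located minimum, by 2.3 kcal/mol. Likewise, going from B3LYP-D3(BJ)/def2-SVP to M06-2X/6-31G(d)//B3LYP-D3(BJ)/def2-SVP, in electronic energy in the gas phase, raises the barrier, counted from the reactant at its lowest located minimum, by 2.9 kcal/mol. In the same way, going from B3LYP-D3(BJ)/def2-SVP to ωB97X-D/6-311+G(d,p)//B3LYP-D3(BJ)/def2-SVP, in electronic energy in the gas phase, raises the barrier, counted from the reactant at its lowest located minimum, by 4.0 kcal/mol.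

The medium around the molecule comes next. Going from the gas phase to a conductor-like polarizable continuum model of acetonitrile at B3LYP-D3(BJ)/def2-SVP, in electronic energy, raises the barrier, counted from the reactant at its lowest located minimum, by 1.8 kcal/mol. Equally, going from the gas phase to the SMD (solvation model based on density) continuum model of acetonitrile at B3LYP-D3(BJ)/def2-SVP, in electronic energy, raises the barrier, counted from the reactant at its lowest located minimum, by 2.3 kcal/mol. Lastly, going from the gas phase to a conductor-like polarizable continuum model of toluene at B3LYP-D3(BJ)/def2-SVP, in electronic energy, moves the barrier, counted from the reactant at its lowest located minimum, by 1.0 kcal/mol, which counts as about the same.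

Where does the step lead? The step has a reaction energy of -33.1 kcal/mol in electronic energy between the minima at the two ends of the path at B3LYP-D3(BJ)/def2-SVP in the gas phase. It also has a reaction energy of -35.1 kcal/mol in electronic energy between the minima at the two ends of the path at ωB97M-V/def2-TZVP//B3LYP-D3(BJ)/def2-SVP in the gas phase.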